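The forecaster saw the drawn structures and the bonds that change, and it saw no number of the calculation. The step as drawn is `c1(C(C)(C)C)cc([C:2](=[CH2:9])/[CH:8]=[CH:7]/C=C/C(=O)O)c2CCC(C)(c2c1)C.C[N:1]([CH2:6])C>>CC(C)(C)c1cc(c2CCC(C)(C)c2c1)[C:2](/[CH:8]=[CH:7]/C=C/C(O)=O)[CH2:9][CH2:6][N:1](C)C`. The change drawn is an attack of a carbon radical at the unsubstituted end of a vinyl arene.

What can anyone read off these structures? In the substrate, C2 and C9 share a double bond, and C9 is a methylene carbon. C2 also carries the fused aryl ring and C8, and the chain beyond C8 ends in a carboxylic acid group. In the dimethylaminomethyl radical, the radical carbon C6 sits on N1, which bears two methyl groups. In the product, C9 is bonded to C6 and the radical carbon is C2. C9-C6 is the one bond drawn as forming, and no bond is drawn as breaking.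

Two things have to be known: how high the barrier is, and what distance separates C9 and C6 in the transition structure. The forecaster reasoned that the nitrogen lone pair would raise the energy of the singly occupied orbital and make the radical strongly nucleophilic. It reasoned that the unpaired electron would move to C2 and spread along the conjugated chain toward the acid group. The forecaster expected polar charge transfer from radical to substrate to help at the saddle point. The forecaster judged the step to be strongly exothermic, because a sigma bond would replace a pi bond and the product radical would be highly stabilised. The forecaster concluded that the transition state would be early, with a long forming C9-C6 bond. The forecaster argued that the radical would give up some of its own stabilisation, so the barrier should lie above zero.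

Where do the numbers come from, and what do they count? Gas-phase electronic energy is meant, measured from the partners' complex. The neural network potential OrbMol v2 yielded the coordinates and energies.

What distance does the saddle point actually have? The computed structure shows C9-C6 of length 2.47 Å in the transition structure. The guess of 2.35 Å for C9-C6 was 0.12 Å too short. The new bond in the other structure stands as C9-C6 at 1.54 Å at the path's end.

What of the double bond under attack? The computed geometries give C9-C2 measuring 1.34 Å at the reactant end, C9-C2 at 1.36 Å in the transition state and C9-C2 at 1.50 Å at the product end.

And the two chain bonds beyond C2? One of them appears as C2-C8 at 1.46 Å at the path's start, C2-C8 at 1.44 Å at the transition state and C2-C8 at 1.37 Å in the path's last minimum. Its neighbour appears as C8-C7 at 1.34 Å at the reactant end, C8-C7 at 1.35 Å at the saddle and C8-C7 at 1.41 Å at the product end of the path.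

Does the carbon-nitrogen bond of the radical take part? The three structures hold N1-C6 at 1.38 Å at the reactant end, N1-C6 at 1.37 Å at the saddle and N1-C6 at 1.45 Å in the path's last minimum.

How much energy separates the two sides? This step shows a reaction energy that comes to -35.2 kcal/mol from the first minimum to the last.

How high, then, is the climb? The calculation arrives at a barrier that comes to 1.4 kcal/mol. The blind guess of 7.0 kcal/mol for the barrier proved 5.6 kcal/mol too high. The start is one located arrangement of the partners, in one conformer, which need not be the lowest. The potential was built to copy ωB97M-V/def2-TZVPD.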